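What can be read off the drawings alone? The first partner, `O[C:3](O)=[CH2:1]`, has a double bond between C1 and C3. C3 carries two hydroxyl groups, and C1 is a plain methylene end. The second partner, `O=[CH:7][CH3:4]`, is an aldehyde in which the carbonyl carbon C7 bears the methyl carbon C4. In the product, `O=[CH:7][CH2:1][C:3](O)(O)[CH3:4]`, C7 is still an aldehyde carbon but is now joined to C1. The methyl group sits on C3, which keeps both hydroxyl groups. Two bonds form, C1-C7 and C3-C4. One bond, C4-C7, breaks, and C3-C1 drops to a single bond. The reacting atoms C1, C3, C4 and C7 make up a ring of four atoms at the transition state.

What would one make of this with no calculation at hand? The forecaster reasoned that C1 would act as the nucleophilic end of its partner and C7 as the electrophilic carbon. It reasoned that the opening motion should therefore be the joining of these two atoms. The forecaster thought that C3 would become cation-like through this, and that only then would the methyl group have cause to slide over with its bonding pair. Hence it expected C1-C7 to change before C4-C7, and it expected the path to run in two stages. The forecaster argued that cutting a strong carbon-carbon single bond within a four-membered array would be the difficult part, so the transition state should be late. It expected a barrier beyond thermal reach.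

Before any value can be weighed, its conventions have to be known: energies are given in electronic energy at B3LYP-D3(BJ)/def2-SVP in the gas phase, unless something else is named, and a barrier is counted from the complex of the two partners. For the bonds, the bond orders are of Wiberg's kind, in the IAO basis and the charges are IAO charges.

Where do the three changing bonds stand in the opening part of the stretch? In the calculation, 24% into the stretch of the path in which the bonds change, the electronic energy at B3LYP-D3(BJ)/def2-SVP in the gas phase stands at 28.6 kcal/mol above the complex of the two partners; C3-C4 is 2.64 Å long (bond order 0.01), C1-C7 is 1.89 Å long (0.43), C4-C7 is 1.54 Å long (0.97). The thing to look at next is the methyl carbon, and whether it is still tied to C7 beyond the top. On the product side, 75% into that stretch the energy stands at 44.9 kcal/mol; C3-C4 is 2.16 Å long (bond order 0.58), C1-C7 is 1.53 Å long (0.94), C4-C7 is 2.21 Å long (0.19).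

Which bond moves ahead of which? On the sequence, the blind forecast that C1-C7 would change before C4-C7 along the path holds: along the path C4-C7 lags behind C1-C7. The new bond to the methyl carbon has its own entry: along the path C3-C4 lags behind C1-C7. Does the path then fall into separate parts? The blind forecast that the path would run in two stages does not hold: the path runs in one stage.

Where on the stretch is the top? The computed path answers that the transition state lies at 57% of the stretch of the path in which the bonds change. As to its character, the blind forecast that the transition state would be late does not hold: judged by how far the bond changes have come, the transition state is central.

How high is the top? The path's own level yields a 57.4 kcal/mol barrier in electronic energy above the complex of the two partners at B3LYP-D3(BJ)/def2-SVP in the gas phase. A single-point check on the same geometries returns a 60.6 kcal/mol barrier in electronic energy above the complex of the two partners at ωB97M-V/def2-TZVP//B3LYP-D3(BJ)/def2-SVP in the gas phase. Regarding the height, the blind forecast of 65.0 kcal/mol for the barrier in electronic energy above the complex of the two partners at B3LYP-D3(BJ)/def2-SVP in the gas phase was 7.6 kcal/mol too high.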